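The bonds to be made in `Cc1ccc([C:7](=[O:3])[CH:5]=[C:4]=[O:9])cc1.CO[C:10]#[CH:1]>>CO[c:10]1[o:3][c:7](-c2ccc(C)cc2)[cH:5][c:4](=[O:9])[cH:1]1` are O3-C10 and C4-C1. The step drawn here, read from left to right, is a [4+2] cycloaddition of an alpha-oxoketene with an alkyne to a 4H-pyran-4-one. O3 is the ketone oxygen of `Cc1ccc([C:7](=[O:3])[CH:5]=[C:4]=[O:9])cc1`. It is double-bonded to C7, and C7 also carries a para-methylphenyl group and a single bond to C5. C5 bears one hydrogen and is double-bonded to C4, the central carbon of the ketene unit, whose other double bond runs to O9. In `CO[C:10]#[CH:1]` the triple bond joins C10 and C1: C10 carries a methoxy group through its oxygen, and C1 is the terminal carbon with one hydrogen. The new O3-C10 bond joins the ketone oxygen to the methoxy-bearing alkyne carbon, and the new C4-C1 bond joins the ketene carbon to the terminal alkyne carbon. As for bonds to be broken, the drawing has none that disappears outright. The remaining changes are changes of order along atoms that stay connected. O3-C7 drops to a single bond, C5-C4 drops to a single bond, C10-C1 drops to a double bond, and C7-C5 rises to a double bond. C4-O9 is drawn double on both sides. The aryl ring and the methyl of the methoxy group stand outside the list of changing bonds. The product `CO[c:10]1[cH:1][c:4](=[O:9])[cH:5][c:7](-c2ccc(C)cc2)[o:3]1` holds a new six-membered ring of five carbons and one oxygen. In it, C10 bears the methoxy group and is bonded to the ring oxygen O3, C7 bears the aryl group, C4 bears the carbonyl oxygen O9, and C1 and C5 bear one hydrogen each. Counted from the separated molecules: electronic energies, gas phase, geometries from B3LYP-D3(BJ)/def2-SVP throughout. From B3LYP-D3(BJ)/def2-SVP to B3LYP-D3(BJ)/def2-TZVP this step's barrier goes from 3.2 kcal/mol to 6.4 kcal/mol: by +3.2 kcal/mol. Among the 47 steps of its class computed alike the median move is +3.4 kcal/mol; between +2.9 kcal/mol and +4.1 kcal/mol lie eight of ten: this step lies inside that span. For a next step of this class computed alike: add the class's median to the barrier at B3LYP-D3(BJ)/def2-SVP and allow for 0.7 kcal/mol: so near the sum came to the barrier at B3LYP-D3(BJ)/def2-TZVP in eight of ten or more of these steps. On this step itself 3.2 kcal/mol with the median added gives 6.6 kcal/mol, 0.2 kcal/mol from the 6.4 kcal/mol at B3LYP-D3(BJ)/def2-TZVP: within that allowance.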